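Take the drawn reaction first: `c1c(Oc2ccc(cc2)CN2[C@H](c3cc(Cl)ccc3)CCC2)c(F)c2o[nH:1][c:8](=[O:6])c2c1.C[OH:7]>>c1(Cl)cccc(c1)[C@H]1N(CCC1)Cc1ccc(cc1)Oc1c(F)c2o[n:1][c:8](c2cc1)[OH:6].C[OH:7]`. Look at what sits around the reacting atoms. N1 carries H1 and is bonded to the ring oxygen and to C8. C8 carries O6, the carbonyl oxygen. In the methanol, O7 carries H7 and a methyl group.

What has to change? O6-H7 forms, H1-O7 forms, N1-H1 breaks and H7-O7 breaks. The drawing shows a proton shift from a nitrogen to the oxygen of the carbonyl group beside it, with methanol carrying the proton.

What would you predict from the drawing alone? The forecaster was shown the structures, the changing bonds, the method and what was asked, and no number. The forecaster pictured one cyclic movement with a single transition state. The forecaster reasoned that the ring oxygen on N1 and the fluorine on the fused aryl ring should make the nitrogen-hydrogen bond unusually acidic. The forecaster expected O6 to remain a fair acceptor and the product ring to become aromatic. These features should lower the barrier. Loss of zero-point energy in the stretching modes should lower the free energy barrier further. The forecaster expected both hydrogens to be in flight at the saddle point. The forecaster reasoned that O6-H7 should be well formed there because the step should release free energy and O6 should be a strong acceptor of H7, but the inference from free energy is mistaken, since by Hammond's postulate a downhill step suggests an earlier saddle point. The forecaster expected N1-H1 to be clearly stretched because this proton should be acidic.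

Now, what do the distances say? In the reactant you have N1-H1 measuring 1.02 Å at the start of the path and H7-O7 at 0.97 Å at the reactant end. The saddle point has O6-H7 at 1.42 Å and H1-O7 at 1.17 Å and N1-H1 at 1.33 Å and H7-O7 at 1.08 Å. The forecast of 1.18 Å for O6-H7 was 0.24 Å too short. As for the breaking bond at N1, the guess of 1.28 Å for N1-H1 lay 0.05 Å too short. In the product you find O6-H7 at 0.99 Å at the product end of the path and H1-O7 at 0.97 Å in the path's last minimum.

How do the same atoms read in terms of bonding? Bond orders are of Wiberg's kind, taken from GFN2-xTB. For H1 the pair is N1-H1 with a bond order of 0.36 in the transition structure and H1-O7 with a bond order of 0.50. For H7 the pair is O6-H7 with a bond order of 0.23 and H7-O7 with a bond order of 0.61. Around C8 you see C8-N1 with a bond order of 1.39 and O6-C8 with a bond order of 1.40.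

What is the barrier, then? The origin of both energies and geometries is OrbMol v2 (a neural network potential). The potential approximates ωB97M-V with def2-TZVPD. The electronic energies were corrected by a small network taught on related steps at the potential's target DFT level. Gas-phase free energy (Grimme's treatment of low modes, at 298 K and 1 atm) is meant, measured from the two partners' complex. For this step you get a barrier of 11.5 kcal/mol. The blind forecast of 13.0 kcal/mol for the barrier ended up 1.5 kcal/mol too high. And the products? The step comes with a -1.8 kcal/mol reaction energy from start to end of the path, the products staying together as one complex. The barrier starts from one arrangement and conformer of the partners, and a lower one may exist. The thermal terms were taken from the uncorrected potential.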